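Every bond survives the step, and the drawing for the start serves for the end: `COc1c2c(cc[c:8]1[CH2:3][N:1]([c:2]1cccc[cH:4]1)[C:6](=[O:5])[CH3:7])C=CC(C)(C)O2`. The chromene ring system, its methoxy group and the pair of methyl groups on the ring carbon beside the ring oxygen all stay in place, and the acetyl methyl C7 stays on the carbonyl carbon. The moving part is C6-N1, the link between that carbonyl carbon and the nitrogen. The step is a rotation around the carbon-nitrogen bond in an N-aryl amide. N1 also carries the phenyl ring through C2 and, through C3, a methylene attached at C8 to the benzene ring of the chromene. The neural network potential OrbMol v2 supplied both energies and geometries.

The blind forecast saw the kind of step, the drawing and a short note on the start, and no number. The forecaster reasoned that in tertiary anilides the aryl ring tends to turn away from the carbonyl oxygen and to sit beside the acetyl methyl, as its electron cloud repels the electrons on O5. The form with the phenyl ring beside O5 therefore looked like the poorer rotamer, even though the benzyl group paid a little for taking that place and its methylene gained weak contacts with oxygen. The barrier, the forecaster judged, came from breaking the donation of the nitrogen lone pair into the carbonyl. The aryl group weakened that donation by sharing the lone pair with the ring, and crowding destabilised the planar ground state. The gas phase lowered the barrier further, with no polar medium to stabilise the more polar planar form, and so did starting from the poorer rotamer. At the saddle point, the forecaster reasoned, the nitrogen pyramidalised and C6-N1 lost its partial double character, stretching toward a single amide-type bond.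

The calculation begins with the placing of the groups and then gives the energies. OrbMol v2 approximates ωB97M-V/def2-TZVPD. In the starting form C2 stands on the side of O5, and in the final form C3 does. Barriers start from the first minimum, as gas-phase electronic energy. The path crosses a saddle point 15.6 kcal/mol above the start. The path was traced from one starting conformer. The guess for the barrier, 13.5 kcal/mol, turned out 2.1 kcal/mol too low. The step ends 1.1 kcal/mol below its start, which leaves a return barrier of 16.7 kcal/mol. On end minus start the forecaster gave -2.0 kcal/mol, which is 0.9 kcal/mol too low.

The geometry starts at the axis itself. C6-N1 reads 1.44 Å at the top of the barrier, against 1.38 Å in the starting form and 1.37 Å in the final form. The forecast of 1.44 Å for the axis at the saddle point met the computed value. At the top of the barrier C6-C7 measures 1.50 Å; it is 1.51 Å in the starting form and 1.51 Å in the final form. The orientation of the substituents on the nitrogen follows from the dihedral angles across the axis. At the top of the barrier the dihedral angle O5-C6-N1-C3 comes to 73°; it is about 170° in the starting form and about 0° in the final form. At the top of the barrier the dihedral angle O5-C6-N1-C2 comes to -77°; it is about 0° in the starting form and about 175° in the final form. At the top of the barrier both groups on N1 lean toward O5, one on each face of the carbonyl plane. In the starting form the total of the bond angles around N1 is 359°, at the top of the barrier about 355°, in the final form 360°.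

The motion also reaches the outer bonds of the nitrogen, those to the benzylic chain and to the phenyl ring. A turn about C3-N1 comes with the motion: the dihedral angle C8-C3-N1-C6 is about -115° in the starting form, -72° at the top of the barrier and about -125° in the final form. A turn about N1-C2 comes with the motion: the twist about N1-C2 (zero when flat) moves from about 65° through about 35° at the top of the barrier to about 85°. Only one of the two paths over the top was computed.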